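`c1ccc([C:7]#[N+:3][CH2-:6])cc1.c1cc([C:9]#[CH:5])ccn1`

C7-C5 and C6-C9 are the two bonds that have to be made in `c1ccc([C:7]#[N+:3][CH2-:6])cc1.c1cc([C:9]#[CH:5])ccn1>>c1ccc([C:7]2=[N:3][CH2:6][C:9](c3ccncc3)=[CH:5]2)cc1`. The step drawn here, read from left to right, is a 1,3-dipolar cycloaddition of a nitrile ylide to an alkyne.

What are the two molecules on the left? The first is the nitrile ylide. Its C7 carries a phenyl ring and a triple bond to nitrogen. That nitrogen, N3, bears a formal positive charge and is singly bonded to C6, a methylene end with a formal negative charge. The second is the alkyne. It has a hydrogen on C5 and, on C9, a pyridine ring joined through the ring carbon opposite its ring nitrogen.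

What stands on the right? There is one molecule, with a five-membered ring made up of C7, N3, C6, C9 and C5. It bears no formal charges as drawn.

Which end of the ylide meets which end of the alkyne? The new bond C7-C5 joins the carbon with the phenyl ring to the carbon with the hydrogen. The new bond C6-C9 joins the methylene end to the carbon with the pyridine ring.

What has to be broken? Every pair of atoms bonded on the left is still bonded on the right, and the change lies in the multiple bonds. C5-C9, triple in the alkyne, is drawn double in the product. The triple bond from C7 to nitrogen is likewise drawn double there, inside the new ring.

The geometries come from B3LYP-D3(BJ)/def2-SVP and stay the same at both levels; each reaction energy is taken between the separate, relaxed molecules of the two sides; electronic energies in the gas phase are used throughout. At B3LYP-D3(BJ)/def2-SVP this step's reaction energy is -94.9 kcal/mol; at ωB97M-V/def2-TZVP it is -97.4 kcal/mol: a shift of -2.5 kcal/mol. Within the class, over 296 counted steps, the median shift is -2.9 kcal/mol and eight of ten fall between -4.5 kcal/mol and -2.2 kcal/mol; this step is among those counted and lies inside that span. As to a further step of the class, take 2.9 kcal/mol off the value at B3LYP-D3(BJ)/def2-SVP, and the result estimates its reaction energy at ωB97M-V/def2-TZVP, allowing 1.6 kcal/mol, as far as that span reaches from the median; what the margin covers is the shift's spread among the counted steps, not the error of either level. Worked on this step, -94.9 kcal/mol less 2.9 kcal/mol makes -97.8 kcal/mol; at ωB97M-V/def2-TZVP the calculation gives -97.4 kcal/mol; the difference, 0.4 kcal/mol, is inside the margin.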